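Which of the two ways in which `COC/[C:4](C)=[S+:9]/[O-:6]` can add to `C[C:8]#[C:7]Br` has the lower barrier, and by how much?

In the first structure, C4 carries a methyl group and a methoxymethyl group and is doubly bonded to S9. S9 bears a positive formal charge, and O6, bonded to S9, bears a negative one. In the second structure, C7 carries the bromine, C8 carries a methyl group, and a triple bond joins the two carbons. C4 and O6 are the two ends of the three-atom unit, and each of them bonds to one carbon of the triple bond. S9 stays between them. The product holds a ring of five atoms: C4, S9, O6, C8 and C7.

Two bonds form on either path, and the paths differ in which carbon goes to which end. On the bromo-bearing carbon at carbon path, C4-C7 and O6-C8 form and give `COC[C@@:4]1(C)[S:9][O:6][C:8](C)=[C:7]1Br`. On the bromo-bearing carbon at oxygen path, C4-C8 and O6-C7 form and give `COC[C@:4]1(C)[S:9][O:6][C:7](Br)=[C:8]1C`. C4-S9 drops to a single bond and C7-C8 drops to a double bond on each path. The first product has the bromine on the ring carbon bonded to C4 and the methyl group on the ring carbon bonded to O6. In the second product these two places are exchanged.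

The forecaster reasoned that O6 should be the electron-rich end of the unit and C4 the electrophilic end. It reasoned that the bromine should make C7 the carbon most ready to accept electrons from O6, which is probably mistaken, as oxygen nucleophiles usually add to such a bromoalkyne at the carbon away from the bromine. The forecaster thought that the methyl group would push electron density into C8 and would direct that carbon toward C4, but this premise too is probably mistaken, as a methyl group shifts the π density of a triple bond toward the far carbon, here C7. The forecaster argued that the bromine-bearing carbon would meet resistance at the quaternary centre forming at C4, and that the bare oxygen should accept the bromine with ease. A methyl-bearing carbon at C4 was thought to give a less severe contact. Both arguments were expected to point the same way. The forecaster expected that the bromo-bearing carbon at oxygen path would have the lower barrier, with a clear gap between the two.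

The level is ωB97M-V/def2-TZVP//B3LYP-D3(BJ)/def2-SVP in the gas phase and the energies are given in electronic energy, unless something else is named; a barrier is counted from the separated molecules. The blind forecast that the bromo-bearing carbon at oxygen path would have the lower barrier does not hold: the barrier in electronic energy above the separated molecules at ωB97M-V/def2-TZVP//B3LYP-D3(BJ)/def2-SVP in the gas phase on the bromo-bearing carbon at carbon path, 22.2 kcal/mol, is lower than that on the bromo-bearing carbon at oxygen path, 26.5 kcal/mol. On the size of the separation, the blind forecast of 3.0 kcal/mol for the gap by which the bromo-bearing carbon at oxygen path would lie below the other, both barriers taken in electronic energy above the separated molecules at ωB97M-V/def2-TZVP//B3LYP-D3(BJ)/def2-SVP in the gas phase, came out 7.3 kcal/mol too large.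

What do the two saddle points look like? On each path the reacting atoms form a ring of five atoms. The optimised structure for the pairing of C4 with C7 has 2.32 Å for C4-C7 and 2.17 Å for O6-C8 at the transition state of the bromo-bearing carbon at carbon path. For the pairing of C4 with C8, the saddle point has 2.33 Å for C4-C8 and 2.11 Å for O6-C7 at the transition state of the bromo-bearing carbon at oxygen path.

How far have the forming bonds come at these points? By bond order is meant the Wiberg bond order in the IAO basis, at B3LYP-D3(BJ)/def2-SVP. The transition state is early in both paths, and the two paths are about the same in the mean share of their change in bond order that the two forming bonds have made and the synchronicity, all at the transition state.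

Now the two barriers can be set side by side. In the calculation, the barrier in electronic energy above the separated molecules at ωB97M-V/def2-TZVP//B3LYP-D3(BJ)/def2-SVP in the gas phase of the bromo-bearing carbon at oxygen path lies 4.3 kcal/mol above that of the bromo-bearing carbon at carbon path. The bromo-bearing carbon at carbon path is favoured over the bromo-bearing carbon at oxygen path, of the paths computed.

The two products are distinct molecules, and their energies can be compared as well. For the overall change, the reaction energy in electronic energy between the separate, relaxed molecules of the two sides at ωB97M-V/def2-TZVP//B3LYP-D3(BJ)/def2-SVP in the gas phase on the bromo-bearing carbon at oxygen path, -52.1 kcal/mol, is higher than that on the bromo-bearing carbon at carbon path, -56.7 kcal/mol.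

One comparison remains, on the energies of the geometry optimisation itself: the barrier in electronic energy above the separated molecules at B3LYP-D3(BJ)/def2-SVP in the gas phase on the bromo-bearing carbon at carbon path, 11.9 kcal/mol, is lower than that on the bromo-bearing carbon at oxygen path, 16.5 kcal/mol.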